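The bonds to account for stand in the drawn reaction, `O=C1CC[N+:9](=[CH2:2])[N-:5]1.c1cc([C:7]#[CH:8])ccn1>>O=C1CC[N:9]2[CH2:2][CH:8]=[C:7](c3ccncc3)[N:5]12`. C2-C8 forms between the methylene carbon of the first molecule and the terminal alkyne carbon. N5-C7 forms between the ring nitrogen next to the carbonyl group and the alkyne carbon that bears the pyridine ring. No bond is drawn as breaking outright, but C2-N9 drops to a single bond and C8-C7 drops to a double bond. The formal charges sit on N9, positive, and on N5, negative, and the product as drawn carries none. That product has a second five-membered ring, fused to the first along the nitrogen-nitrogen bond. As drawn, from left to right, this step is a 1,3-dipolar cycloaddition of an azomethine imine to an alkyne.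

What has to be known next? A sceptic asks how high the saddle point lies, and how much of that answer belongs to the level of theory. The saddle point and the minima on both sides were optimised at B3LYP-D3(BJ)/def2-SVP; each other level is a single point on those geometries. Any energy needs its convention stated beforehand: unless something else is named, barriers are counted from the separated molecules and given in electronic energy, in the gas phase, at B3LYP-D3(BJ)/def2-SVP.

So what does a change of level do to the barrier? Take B3LYP/6-31G(d) to begin with. In the calculation, set against B3LYP-D3(BJ)/def2-SVP, B3LYP/6-31G(d)//B3LYP-D3(BJ)/def2-SVP raises the barrier, counted from the separated molecules, by 8.4 kcal/mol; both barriers are in electronic energy in the gas phase. What, then, of B3LYP-D3(BJ)/6-31G(d), which keeps that basis set? Here set against B3LYP-D3(BJ)/def2-SVP, B3LYP-D3(BJ)/6-31G(d)//B3LYP-D3(BJ)/def2-SVP moves the barrier, counted from the separated molecules, by 0.8 kcal/mol: the two values count as about the same; both barriers are in electronic energy in the gas phase. And the last of the shifts? For that single point, set against B3LYP-D3(BJ)/def2-SVP, PBE0-D3(BJ)/def2-TZVP//B3LYP-D3(BJ)/def2-SVP raises the barrier, counted from the separated molecules, by 2.7 kcal/mol; both barriers are in electronic energy in the gas phase.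

Shifts alone leave the barriers themselves unstated, so they come now, in the same order. The reference value is a 2.8 kcal/mol barrier at B3LYP-D3(BJ)/def2-SVP in the gas phase, in electronic energy, above the separated molecules. Next in the order the calculation has an 11.2 kcal/mol barrier at B3LYP/6-31G(d)//B3LYP-D3(BJ)/def2-SVP in the gas phase, in electronic energy, above the separated molecules. After it stands a 2.0 kcal/mol barrier at B3LYP-D3(BJ)/6-31G(d)//B3LYP-D3(BJ)/def2-SVP in the gas phase, in electronic energy, above the separated molecules. The series closes with a 5.5 kcal/mol barrier at PBE0-D3(BJ)/def2-TZVP//B3LYP-D3(BJ)/def2-SVP in the gas phase, in electronic energy, above the separated molecules.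

What about the other end of the path, the energy of the whole change from the two molecules to the product? The reference value there is a -60.2 kcal/mol reaction energy at B3LYP-D3(BJ)/def2-SVP in the gas phase, in electronic energy, between the separate, relaxed molecules of the two sides. Next the calculation has a -51.5 kcal/mol reaction energy at B3LYP/6-31G(d)//B3LYP-D3(BJ)/def2-SVP in the gas phase, in electronic energy, between the separate, relaxed molecules of the two sides. After it stands a -59.6 kcal/mol reaction energy at B3LYP-D3(BJ)/6-31G(d)//B3LYP-D3(BJ)/def2-SVP in the gas phase, in electronic energy, between the separate, relaxed molecules of the two sides. The series closes with a -61.1 kcal/mol reaction energy at PBE0-D3(BJ)/def2-TZVP//B3LYP-D3(BJ)/def2-SVP in the gas phase, in electronic energy, between the separate, relaxed molecules of the two sides. Outside that comparison, ωB97M-V/def2-TZVP, which benchmarks usually find more accurate, gives this step a barrier of 8.8 kcal/mol and a reaction energy of -58.3 kcal/mol on the same geometries.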